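The formyl member is drawn as `C[CH:3](C)[C@@H:2](C=O)[O:6][CH:1]=[O:4]>>C[C:3](C)=[CH:2]C=O.[O:6]=[CH:1][OH:4]`, and the phenyl member as `C[CH:3](C)[C@@H:2](c1ccccc1)[O:6][CH:1]=[O:4]>>C[C:3](C)=[CH:2]c1ccccc1.[O:6]=[CH:1][OH:4]`. Read from left to right, both reactions drawn here are of one class: each is an ester pyrolysis (syn elimination of an acid from a carboxylic or carbonic ester).

Both reactions share one core. C2 carries the ester oxygen O6, O6 is bonded to the formate carbon C1, and C1 carries the carbonyl oxygen O4. Next to C2 sits C3, the central carbon of an isopropyl group, with two methyl groups and the hydrogen H3. Each starting material is a formate ester of a secondary alcohol. In both members the H3-O4 bond forms, and the H3-C3 and C2-O6 bonds break. C3-C2 rises to a double bond, O6-C1 rises to a double bond, and C1-O4 drops to a single bond. At the transition state, H3, C3, C2, O6, C1 and O4 form a ring of six atoms. The one group that is changed sits on C2, a reacting atom that loses its bond to O6. The formyl member has a formyl group there, and the phenyl member has a phenyl ring, each bonded directly to C2. Each reaction gives formic acid, built from C1, O4, O6 and H3, and an alkene with its double bond between C3 and C2. The formyl member gives an unsaturated aldehyde, and the phenyl member gives a styrene, each with two methyl groups on C3.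

Every barrier below is computed at B3LYP-D3(BJ)/def2-SVP in the gas phase; which barrier is the lower is said only for gaps over 1.0 kcal/mol; a barrier means, for both members, the height above the reactant at its lowest located minimum; each structure is optimised at B3LYP-D3(BJ)/def2-SVP, and the harmonic frequencies are computed on it at the same level; for the free energies every molecule counts as an ideal gas at 1 atm and 298.15 K. The barriers in electronic energy are 50.0 kcal/mol for the formyl member and 46.1 kcal/mol for the phenyl member: the phenyl member has the lower barrier, by 3.9 kcal/mol. In free energy one finds a barrier of 46.0 kcal/mol for the formyl member and of 41.9 kcal/mol for the phenyl member: the phenyl member has the lower barrier, by 4.1 kcal/mol. Between electronic energy and free energy the two barriers move by -4.0 kcal/mol (the formyl member) and -4.2 kcal/mol (the phenyl member): the gap (the phenyl member's barrier less the formyl member's) goes from -3.9 kcal/mol to -4.1 kcal/mol and so moves by 0.2 kcal/mol. Over 195 counted pairs, made of 216 reactions of this class, a single barrier moves by a median of 4.7 kcal/mol, the gap of a pair by a median of 0.5 kcal/mol, signs left aside; eight of ten gaps stay within 1.1 kcal/mol; the order that is called in electronic energy, in 136 pairs, stands in free energy in 125, is turned round in none and is too close to call in 11; this pair is one of those counted. For a further pair of this class, the gap in electronic energy stands for the gap in free energy, give or take 1.1 kcal/mol in eight cases of ten; a barrier by itself moves by 4.7 kcal/mol in the median, at least twice as far as a gap (0.5 kcal/mol); these numbers leave aside how near the harmonic treatment comes to the truth. The gap of this pair moves by 0.2 kcal/mol, which lies within the 1.1 kcal/mol that covers eight cases of ten; and the order stands: the lower barrier is the phenyl member's in electronic energy and in free energy.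

How often such an estimate holds was counted on some computed cases of the class; for further cases it may hold less often.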